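On seeing `[CH:2](=[CH:1]\C(=O)CC(C(OCC)=O)=O)/c1cn(c2c1cccc2)Cc1ccc(Cl)cc1.[cH:4]1o[cH:7][cH:3][cH:9]1>>O=C(CC(=O)[C@H:1]1[C@H:2](c2c3c(n(c2)Cc2ccc(Cl)cc2)cccc3)[C@@H:4]2[CH:9]=[CH:3][C@H:7]1O2)C(=O)OCC` the forecaster thought first of what the furan would have to give up. The forecaster was given the drawings, the changing bonds, the method and what was asked, and no number. What can be read from the drawing? In the product C2 is bonded to C4 and C1 to C7, and an oxygen bridges C4 and C7. C3 and C9 are joined there by a double bond, while C1-C2, C4-C9 and C3-C7 have become single bonds.

What would the height of this step depend on? The forecaster reasoned that the furan should be a poor diene, since reaction would cost its ring a stabilisation. It expected a dienophile less activated than a simple enone. It thought the ketone would lower the acceptor orbital, but it argued that the indolyl group on C2 would push density through the alkene into the carbonyl. The forecaster judged that this push and pull should stabilise the reactant and would be partly lost at the transition state. It reasoned that C2 would be a weaker electrophile. The barrier should then exceed that of furan with a plain vinyl ketone.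

And the shape of the transition state? The forecaster expected a furan carbon to attack C2, since negative charge would then build on C1 beside the carbonyl. It reasoned that the C2-C4 bond would be the more advanced one, with C1-C7 clearly longer. It thought that the indole on C2 would temper this unevenness, but it argued that the polarisation by the carbonyl would keep its sense. It expected a fairly late transition state given the furan's loss. It pictured a single step with two clearly unequal bonds.

Now to what the calculation holds. The reaction is a Diels-Alder reaction. OrbMol v2 (a neural network potential) provided energies and structures. The potential was trained to match ωB97M-V/def2-TZVPD. A small network taught on related steps at the potential's target DFT level corrected geometries and energies alike. The measure is gas-phase electronic energy, from the complex of both partners.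

How high is the step, then? The calculation arrives at a barrier that comes to 27.7 kcal/mol. The blind guess of 26.0 kcal/mol for the barrier was 1.7 kcal/mol too low. What separates the two sides of the step in energy? The balance comes to a -1.5 kcal/mol reaction energy from start to end of the path. Just one starting arrangement and conformer of the partners was followed.

How far have the bonds changed in the one picture of the saddle point? GFN2-xTB yielded the Wiberg bond orders and the charges. The two new bonds appear as C2-C4 with a bond order of 0.42 at the transition state and C1-C7 with a bond order of 0.29. The alkene of the substrate shows C1-C2 with a bond order of 1.36. The furan ring shows C4-C9 with a bond order of 1.27, C9-C3 with a bond order of 1.56 and C3-C7 with a bond order of 1.32.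

What remains to be known is the distances. The product supplies the yardstick, with C2-C4 of length 1.57 Å at the path's product end and C1-C7 at 1.58 Å at the path's product end. Turning to the saddle point, the computed structure has C2-C4 of length 2.01 Å in the transition state. The guess of 2.03 Å for C2-C4 ended up 0.02 Å too long. The other new bond appears in the same structure as C1-C7 at 2.22 Å in the transition structure. The forecast of 2.48 Å for C1-C7 proved 0.26 Å too long. The carbonyl group on the alkene lies away from the diene (exo), and the other approach is not told here.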